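As drawn, the diene `FC(F)(F)[C:9]([CH:7]=[CH2:8])=[CH2:5]` carries a trifluoromethyl group on C9, an inner carbon of its four-carbon chain, while its ends C5 and C8 are plain methylene groups. The alkene `C[C:3]([N+](=O)[O-])=[CH2:1]` bears both a methyl and a nitro group on C3, and C1 is an unsubstituted methylene end. Two bonds form, C8-C3 and C5-C1, and the product `C[C@]1([N+](=O)[O-])CC=C(C(F)(F)F)CC1` is a six-membered carbocycle. The reacting atoms form a ring of six at the endo transition state.

From the structures, the forecaster reasoned that the nitro group would make the alkene a good acceptor. It reasoned that the trifluoromethyl group on the diene should weaken the match between the partners. The forecaster thought that the fully substituted carbon made at C3 should add something to the climb. For the reaction energy, the forecaster argued that trading two pi bonds for two sigma bonds should release a good deal of energy, and it thought that the loss of conjugation between nitro group and alkene should trim that release.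

A convention is needed at this point: the level is ωB97M-V/def2-TZVP//B3LYP-D3(BJ)/def2-SVP in the gas phase and the energies are given in electronic energy, unless something else is named; a barrier is counted from the separated molecules. For this saddle point the calculation gives a 16.6 kcal/mol barrier in electronic energy above the separated molecules at ωB97M-V/def2-TZVP//B3LYP-D3(BJ)/def2-SVP in the gas phase. The blind forecast of 20.0 kcal/mol for the barrier in electronic energy above the separated molecules at ωB97M-V/def2-TZVP//B3LYP-D3(BJ)/def2-SVP in the gas phase lies 3.4 kcal/mol over the calculated value. On the energy of the whole step, the blind forecast of -37.0 kcal/mol for the reaction energy in electronic energy between the separate, relaxed molecules of the two sides at ωB97M-V/def2-TZVP//B3LYP-D3(BJ)/def2-SVP in the gas phase lies 15.6 kcal/mol over the calculated value.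

The same saddle point can be quoted in other kinds of energy. With the vibrational ground state included, going from electronic energy to electronic energy with zero-point energy at B3LYP-D3(BJ)/def2-SVP in the gas phase raises the barrier, counted from the separated molecules, by 1.6 kcal/mol. Next, going from electronic energy to enthalpy at B3LYP-D3(BJ)/def2-SVP in the gas phase moves the barrier, counted from the separated molecules, by 0.9 kcal/mol, which counts as about the same. One step on, going from electronic energy to free energy (harmonic, 1 atm) at B3LYP-D3(BJ)/def2-SVP in the gas phase raises the barrier, counted from the separated molecules, by 15.0 kcal/mol. In the treatment of low modes after Grimme, the entropy of each vibration lies between that of a harmonic oscillator and that of a free rotor, the softer vibrations lying closer to the rotor, while zero-point energy and enthalpy stay harmonic. With that treatment, going from electronic energy to free energy (low modes after Grimme, 1 atm) at B3LYP-D3(BJ)/def2-SVP in the gas phase raises the barrier, counted from the separated molecules, by 15.6 kcal/mol. At the other standard state the harmonic result is a 29.7 kcal/mol barrier in free energy (harmonic, 1 M) above the separated molecules at ωB97M-V/def2-TZVP//B3LYP-D3(BJ)/def2-SVP in the gas phase.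

The level of theory remains, with the geometries unchanged: on the geometries optimised at B3LYP-D3(BJ)/def2-SVP, the saddle point's and those of the minima on both sides, the barrier in electronic energy above the separated molecules in the gas phase comes to 8.9 kcal/mol at B3LYP-D3(BJ)/def2-SVP, 7.5 kcal/mol at PBE0-D3(BJ)/def2-SVP, 11.2 kcal/mol at PBE0-D3(BJ)/def2-TZVP and 16.6 kcal/mol at ωB97M-V/def2-TZVP.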